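On the left of `c1(ccc2[nH]cc(c2c1)[C@H]1C[C@H](CC1)[N:3](C)Cc1ccccc1)C#N.C=C[CH2:5][Br:4]>>C=C[CH2:5][N@+:3](C)(Cc1ccccc1)[C@H]1CC[C@@H](c2c[nH]c3ccc(C#N)cc23)C1.[Br-:4]`, N3 is a nitrogen bearing a methyl group, a benzyl group and a carbon of a five-membered carbocycle. One methylene group away from that ring carbon, the same ring carries an indole, and the six-membered part of the indole bears a cyano group. Neither the indole nor the cyano group is bonded to a reacting atom. C5 is a methylene carbon whose other two neighbours are Br4 and a vinyl group. On the right, N3 bears four different carbon groups and a formal positive charge, and its configuration is drawn as defined. Br4 stands alone as bromide, with a formal negative charge. Two bonds change: N3-C5 forms and C5-Br4 breaks.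

The step is a displacement of halide from an alkyl halide by a tertiary amine.

How long are the two reacting bonds at the saddle point, and what are their bond orders there? Which partner gives charge to the other? How high is the barrier?

As reference lengths, the calculation returns C5-Br4 of length 1.97 Å at the path's reactant end and N3-C5 measuring 1.52 Å at the path's product end. Between these two pictures lie lengths of 2.06 Å for N3-C5 and 2.55 Å for C5-Br4 in the transition state. The lengths alone leave open how much bonding each contact carries, and a second measure is needed for that. In what follows, GFN2-xTB provided the Wiberg bond orders and the charges. For the two reacting bonds, the computed structure has N3-C5 with a bond order of 0.32 in the transition state and C5-Br4 with a bond order of 0.47.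

The next question concerns the two partners as wholes, and the direction in which charge moves between them. On this point, the substrate has given up charge at the saddle point, and the allyl bromide has taken up charge at the saddle point.

There remains the height of this saddle point in energy. Behind the structures and energies stands OrbMol v2, which is a neural network potential. Throughout, the scale is gas-phase free energy (Grimme's treatment of low modes, 298 K, 1 atm), from the complex of both partners, where nothing else is named. For this step the computed result is a barrier of 26.5 kcal/mol. The path started from a single initial conformer. The potential aims to copy ωB97M-V in def2-TZVPD.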